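`C/[N:4]=[CH:1]/[O:2][CH:5]=O>>C[N:4]([CH:1]=[O:2])[CH:5]=O`

`C/[N:4]=[CH:1]/[O:2][C:5](=O)c1ccncc1>>C[N:4]([CH:1]=[O:2])[C:5](=O)c1ccncc1`

Taken from left to right as drawn, the one reaction is a Mumm rearrangement and so is the other.

The hydrogen member and the 4-pyridyl member share the same four reacting atoms: N4, C1, O2 and C5. On the left-hand side of each, these atoms form an open chain. A methyl group sits on N4, N4 is doubly bonded to C1, C1 bears a hydrogen atom and is singly bonded to O2, and O2 is singly bonded to C5, the carbon of a carbonyl group. On the right-hand side of each, N4 is the branching point of the molecule: it bears the methyl group, C1 and C5, and both of these carbons are carbonyl carbons. In both reactions the new bond N4-C5 forms and O2-C5 is lost; C1-O2 rises to a double bond and C1-N4 drops to a single bond. The one group that differs is the group on C5. In the hydrogen member that group is a hydrogen atom. In the 4-pyridyl member it is a six-membered ring with one ring nitrogen, which lies across the ring from the carbon attached to C5. On both sides this group sits directly on C5, itself one of the atoms whose bonds change.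

What is compared throughout is the electronic reaction energy at B3LYP-D3(BJ)/def2-SVP; a difference of 1.0 kcal/mol or less is too close to call; above that, the lower reaction energy is the more negative or less positive one; reactants and products keep their gas-phase structures, and the solvent model is applied to these in a single-point calculation; for both members the reaction energy is taken between the reactant and the product, each at its lowest located minimum, right-hand side less left-hand side. The reaction energies in the gas phase are -23.0 kcal/mol (the hydrogen member) and -19.5 kcal/mol (the 4-pyridyl member); the hydrogen member's reaction energy is the lower of the two, by 3.5 kcal/mol. For the reaction energy in a conductor-like polarizable continuum model of acetonitrile the calculation returns -24.8 kcal/mol for the hydrogen member and -20.8 kcal/mol for the 4-pyridyl member; the hydrogen member's reaction energy is the lower of the two, by 4.0 kcal/mol. The difference, the 4-pyridyl member's reaction energy less the hydrogen member's, is what a formal exchange would cost or give: the 4-pyridyl member's reaction forwards together with the hydrogen member's backwards. On going from the gas phase to the conductor-like model of acetonitrile the reaction energy of the hydrogen member shifts by -1.8 kcal/mol, the one of the 4-pyridyl member by -1.3 kcal/mol; the difference between the two changes by 0.5 kcal/mol, from +3.5 kcal/mol to +4.0 kcal/mol. In this class, where 136 pairs of 109 reactions are counted, one reaction energy shifts by 0.9 kcal/mol and a pair's difference by 0.7 kcal/mol (median sizes); in eight pairs out of ten the difference changes by 1.2 kcal/mol at most; a lower member can be named in the gas phase in 96 pairs: in the conductor-like model of acetonitrile the same member is lower in 92, the other in none, and the call is too close in 4; that count includes this pair. If a further pair from the class is to be judged, carry the difference in the gas phase over unchanged; eight times out of ten the difference in the conductor-like model of acetonitrile lies within 1.2 kcal/mol of that; in 92 of the 96 ranked pairs the lower member stays the same; the 0.7 kcal/mol of a difference compares with 0.9 kcal/mol for a reaction energy on its own: larger, though not double; the counts compare one setting with the other and give no verdict on the continuum model. For this pair the rule is off by 0.5 kcal/mol, a miss within the 1.2 kcal/mol that covers eight pairs in ten; in the gas phase as in the conductor-like model of acetonitrile, the lower reaction energy belongs to the hydrogen member.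

How often such an estimate holds was counted on some computed cases of the class; for further cases it may hold less often.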